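`Br[c:2]1o[cH:1][cH:9][cH:6]1.C[N:8]=[O:5]>>C[N:8]1[C@@:2]2(Br)O[C@H:1]([CH:9]=[CH:6]2)[O:5]1`

Of the atoms drawn here, is it the oxygen of the nitroso group whose charge changes most toward the negative on the way to the transition state?

A furan ring with a bromine next to its ring oxygen meets a nitroso compound whose nitrogen bears a methyl group. Two bonds form, C2-N8 and C1-O5, and the product is a bicycle with an oxygen bridge. The two reactants are `Br[c:2]1o[cH:1][cH:9][cH:6]1` and `C[N:8]=[O:5]`, the product is `C[N:8]1[C@@:2]2(Br)O[C@H:1]([CH:9]=[CH:6]2)[O:5]1`.

For the nitroso compound and the furan, where the path begins, the two partners lie side by side in one complex.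

Reactant end of the path, transition state, product end: in that order, the labelled atoms' IAO charges, at B3LYP-D3(BJ)/def2-SVP, in e: C2 0.07, 0.22, 0.24; C6 -0.21, -0.18, -0.17; C9 -0.19, -0.18, -0.16; C1 0.03, 0.14, 0.26; N8 0.08, 0.03, -0.08; O5 -0.24, -0.38, -0.33.

O5 is the terminal oxygen of the nitroso group, joined to N8 by a double bond as drawn; among the labelled atoms O5 has become more negative by 0.14 e on the way to the transition state, more than any other.

C2 is the ring carbon of the furan that bears the bromine and sits next to the ring oxygen; on the way to the transition state C2 has become more positive by 0.15 e: the largest such shift among the labelled atoms.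

Again reactant end, transition state, product end of the path: the Wiberg orders (IAO basis, at B3LYP-D3(BJ)/def2-SVP) of the bonds that change: C2-N8 0.01, 0.77, 0.94; C1-O5 0.01, 0.37, 0.91; C6-C9 1.26, 1.53, 1.87; C2-C6 1.58, 1.07, 0.98; C9-C1 1.63, 1.32, 0.98; N8-O5 1.91, 1.27, 0.95.

C2-N8 joins the bromine-bearing carbon to the nitroso nitrogen, and C1-O5 joins the other carbon beside the ring oxygen to the nitroso oxygen; among the bonds that form or break the one furthest along at the transition state is C2-N8, which forms, at 81% of its change in bond order; the one least far along is C1-O5, which forms, at 40%.

Added up over the changing bonds that end at one atom, the Wiberg orders at the reactant end of the path, at the transition state and at the product end come to: O5 (C1-O5 and N8-O5): 1.92, 1.64, 1.86, lowest at the transition state; C2 (C2-N8 and C2-C6): 1.59, 1.84, 1.92, at the transition state neither lowest nor highest by as much as 0.10.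

The reacting atoms C2, C6, C9, C1, O5 and N8 close a ring of six atoms at the endo transition state, for which the calculation finds a barrier of 18.4 kcal/mol in electronic energy above the separated molecules at ωB97M-V/def2-TZVP//B3LYP-D3(BJ)/def2-SVP in the gas phase.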